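What does it cost to get from the left side to the right side of this drawing: `C[O:3][C:6][CH2:5]c1ccc([N+](=O)[O-])cc1>>C[O:3]/[CH:6]=[CH:5]\c1ccc([N+](=O)[O-])cc1`? As drawn, from left to right, this step is a 1,2-shift of hydrogen in a singlet carbene.

I start with the atoms. On the left, C6 carries the methoxy oxygen O3 and C5, and it holds no hydrogen. C5 is a methylene carbon: it holds H5, a second hydrogen and a benzene ring with a nitro group para to it. On the right, the former H5 stands on C6, and the second hydrogen stays on C5. So one bond forms, H5-C6, and one breaks, H5-C5, while C5-C6 rises to a double bond. The ring stands on the carbon that gives up H5, the oxygen on the carbon that takes it. O3-C6 is drawn single on both sides of the arrow, yet the oxygen sits right at the reacting centre.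

That leaves some plain questions. Where does H5 stand at the saddle point? What do C5-C6 and O3-C6 look like there? And what charge does H5 carry on its way across?

The optimised saddle point has H5-C6 at 1.33 Å and H5-C5 at 1.33 Å at the transition state. For scale, the calculation has an H5-C5 distance of 1.10 Å at the reactant end of the path and an H5-C6 distance of 1.10 Å at the product end of the path.

The charges are IAO charges and the bond orders are of Wiberg's kind, in the IAO basis, at B3LYP-D3(BJ)/def2-SVP. The two bonds to H5 stand at an H5-C6 bond order of 0.44 at the transition state and an H5-C5 bond order of 0.47. H5-C6 has made 46% of its change in bond order, and H5-C5 has made 50% of its change in bond order. The saddle point is central, and the path runs in one stage. The step has a synchronicity of 0.95 at the transition state.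

On the two heavy-atom bonds at C6, the calculation has a C5-C6 bond order of 1.43 at the transition state and an O3-C6 bond order of 1.24.

Now the migrating atom. H5 carries 0.11 e on H5 at the reactant end of the path and 0.23 e on H5 at the transition state. C5, the carbon it leaves, has -0.29 e on C5 at the reactant end of the path and -0.22 e on C5 at the transition state. C6, the carbon receiving it, has 0.00 e on C6 at the reactant end of the path and -0.08 e on C6 at the transition state.

Back to the price. What follows is free energy (harmonic, 1 M) at ωB97M-V/def2-TZVP on geometries from B3LYP-D3(BJ)/def2-SVP in the gas phase wherever nothing else is named, with each barrier counted from the minimum at the reactant end of the path. The calculation prices the step at a 22.4 kcal/mol barrier in free energy (harmonic, 1 M) above the minimum at the reactant end of the path at ωB97M-V/def2-TZVP//B3LYP-D3(BJ)/def2-SVP in the gas phase.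

And where does the step end? The path closes with a reaction energy in free energy (harmonic, 1 M) between the minima at the two ends of the path at ωB97M-V/def2-TZVP//B3LYP-D3(BJ)/def2-SVP in the gas phase that comes to -44.5 kcal/mol.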